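A: Here is the step: `c1ccc([CH:5]=[O:6])c(-c2ccc3[nH]ccc3c2)c1.[IrH+:1]1<-2<-3<-4<-5(<-[cH]6[cH]5[cH]4[cH]3[cH-]62)<-[NH2:3]CC[N:7]1S(=O)(c1ccc(cc1)C)=O>>c1ccc([CH2:5][OH:6])c(-c2ccc3[nH]ccc3c2)c1.[Ir+:1]1<-2<-3<-4<-5([N:7](CC[NH:3]1)S(=O)(=O)c1ccc(cc1)C)<-[cH]1[cH]5[cH]2[cH]4[cH-]13`.

B: Start at the indolyl end: its ring nitrogen carries a hydrogen, and it hangs from a benzene ring whose neighbouring carbon holds the aldehyde, with C5 double-bonded to O6. Across the gap, H1 sits on Ir1 and H3 on N3.

A: What else sits on the metal?

B: In the starting complex Ir1 bears cyclopentadienyl and a tosylated ethylenediamine. The charges drawn on the metal and on its ring cancel, and the complex is neutral.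

A: And what happens?

B: What happens here is a transfer of two hydrogens, one from iridium and one from nitrogen, to a carbonyl group. By the drawing, C5-H1 and O6-H3 form while Ir1-H1 and N3-H3 break.

A: And the method?

B: A neural network potential named OrbMol v2 provided energies and geometries.

A: How do the partners lie?

B: At the start and at the end the two drawn molecules make up one complex. The aromatic ring on C5 points away from the ring ligand of Ir1, and the opposite arrangement was not computed.

A: The forecaster saw the drawing, the kind of step, the method and a note on the starting form, but no number. The forecaster pictured the hydride on Ir1 passing to C5 while the proton on N3 moved to O6, in one concerted, uneven motion through a ring of Ir1, H1, C5, O6, H3 and N3. It took the start to be already organised, with O6 hydrogen-bonded to H3. It weighed the sulfonyl group on N7, which made the metal less hydridic yet acidified H3, and judged the aldehyde a reactive acceptor, settling on a modest barrier. It expected the hydride to lead, with Ir1-H1 stretched only a little and C5-H1 still long at the transition state. With the alcohol still hydrogen-bonded to the amido fragment, it called the step mildly downhill.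

B: OrbMol v2 aims to copy ωB97M-V/def2-TZVPD, and a small network taught at this level on like steps corrected its electronic energies.

A: Then the energies?

B: Counting starts at the starting form, with gas-phase electronic energy. The step takes a climb of 19.8 kcal/mol to the saddle point. The start is one located arrangement of the partners, in one conformer, which need not be the lowest. Counted from the start, the final form is 4.0 kcal/mol higher. That leaves a return barrier of 15.8 kcal/mol. Zero-point energy is not part of the electronic energies, while a hydrogen moves in this step.

A: How did the forecast fare on energy?

B: For the barrier the guess came to 9.0 kcal/mol, 10.8 kcal/mol too low. On end minus start the forecaster said -4.0 kcal/mol, which is 8.0 kcal/mol too low.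

A: And the moving hydrogens?

B: At the saddle point the hydride lies nearer to carbon than to the metal but still bridges both, and the proton is on the move. C5-H1 is 1.22 Å at the top and 1.09 Å at the finish. Ir1-H1 moves from 1.58 Å at the outset to 1.90 Å at the top. At the outset N3-H3 is 1.02 Å, at the top 1.20 Å. O6-H3 is 0.97 Å at the finish. The saddle-point length of O6-H3 is left out, as the method fixes it less well.

A: And the carbonyl and the metal frame?

B: O6-C5 goes from 1.22 Å at the outset to 1.33 Å at the top and to 1.41 Å at the finish. Ir1-N3 goes from 2.14 Å through 2.08 Å at the top to 1.93 Å. At the top Ir1-N7 comes to 2.06 Å; it is 2.11 Å at the outset and 2.04 Å at the finish. The angle N3-H3-O6 is 162° at the top.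

A: How did the forecast fare on lengths?

B: For C5-H1 in the transition structure the forecast came to 1.62 Å, 0.40 Å too long. The guess of 1.70 Å for Ir1-H1 at the saddle ended up 0.20 Å too short.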